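What becomes of the barrier to a ring closure when the group on the atom that receives the new bond is exchanged? The trifluoromethoxy member is drawn as `O=[C:8]=[CH:4]/[CH:5]=[CH:1]\[CH:3]=[CH:6]/OC(F)(F)F>>O=[C:8]1[CH:4]=[CH:5][CH:1]=[CH:3][C@@H:6]1OC(F)(F)F`, and the ethoxycarbonyl member as `CCOC(=O)/[CH:6]=[CH:3]\[CH:1]=[CH:5]/[CH:4]=[C:8]=O>>CCOC(=O)[C@H:6]1[CH:3]=[CH:1][CH:5]=[CH:4][C:8]1=O`. In both, an open chain carries at one end C8, double-bonded to oxygen and to C4, and at the other end C6, which bears the varied group. One bond forms, C8-C6. The drawn product holds a six-membered ring. Along the chain the double bonds shift: C8-C4 drops to a single bond, C4-C5 rises to a double bond, C5-C1 drops to a single bond, C1-C3 rises to a double bond, and C3-C6 drops to a single bond.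

The two members differ in one group, and it sits on C6, an atom that gains a bond in this step: a trifluoromethoxy group in one member, joined through its oxygen, and an ethoxycarbonyl group in the other, joined through its carbonyl carbon. How high does each barrier stand, how far has the new bond come at each transition state, what charge sits on C6 there, and where does each step end?

For the energies that enter from here on, barriers are counted from the minimum at the reactant end of the path; unless something else is named they are given in electronic energy, in the gas phase, at ωB97M-V/def2-TZVP//B3LYP-D3(BJ)/def2-SVP. With the group on C6 as the one variable, from the ethoxycarbonyl member to the trifluoromethoxy member the barrier in electronic energy above the minimum at the reactant end of the path at ωB97M-V/def2-TZVP//B3LYP-D3(BJ)/def2-SVP in the gas phase goes up by 9.3 kcal/mol, from 12.5 kcal/mol to 21.8 kcal/mol.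

The transition states come next. For the quantities used there, the charges are IAO charges and the bond orders are of Wiberg's kind, in the IAO basis, at B3LYP-D3(BJ)/def2-SVP. The transition state is early in both members. The ethoxycarbonyl transition state has the s-cis shape: the non-reacting carbonyl group on C6 has its oxygen on the same side of its bond to C6 as the double bond C3-C6. The bond to ask about at this point is C8-C6, the new bond on the atom that carries the group. For this bond, the share of its change in bond order that C8-C6 has made at the transition state of the trifluoromethoxy member, 37%, is larger than that at the transition state of the ethoxycarbonyl member, 25%.

What charges do the two ends of the new bond carry? The trifluoromethoxy member shows C8 with a charge of 0.39 e at the transition state of the trifluoromethoxy member, and the ethoxycarbonyl member shows C8 with a charge of 0.41 e at the transition state of the ethoxycarbonyl member. At the other end, the charge on C6 at the transition state of the trifluoromethoxy member, -0.03 e, is more positive than that at the transition state of the ethoxycarbonyl member, -0.26 e.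

Where does each step end? The reaction energy in electronic energy between the minima at the two ends of the path at ωB97M-V/def2-TZVP//B3LYP-D3(BJ)/def2-SVP in the gas phase for the trifluoromethoxy member, -22.5 kcal/mol, is higher than that for the ethoxycarbonyl member, -26.4 kcal/mol.

At the level used for the geometries, the trifluoromethoxy member has an 18.2 kcal/mol barrier in electronic energy above the minimum at the reactant end of the path at B3LYP-D3(BJ)/def2-SVP in the gas phase for the trifluoromethoxy member, and the ethoxycarbonyl member has a 10.5 kcal/mol barrier in electronic energy above the minimum at the reactant end of the path at B3LYP-D3(BJ)/def2-SVP in the gas phase for the ethoxycarbonyl member.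

Does the share of bond change made by C8-C6 at the transition state go along with the barrier here?

In this pair the lower barrier in electronic energy above the minimum at the reactant end of the path at ωB97M-V/def2-TZVP//B3LYP-D3(BJ)/def2-SVP in the gas phase goes with the smaller share of its change in bond order that C8-C6 has made at the transition state.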